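`[Cl:6][c:5]1n(nc(c1CO/N=C/c1c(n(nc1C)-c1ccccc1)Sc1ccc(F)cc1)C)-c1ccc(cc1)Cl.C[NH:2]C`

C5 is a ring carbon of the substrate and carries Cl6. One neighbour of C5 in the ring is a nitrogen bearing a chlorophenyl group; the other is a carbon bearing the methylene group of the oxime ether arm. N2 in the dimethylamine carries two methyl groups and one hydrogen. The reaction as drawn is `[Cl:6][c:5]1n(nc(c1CO/N=C/c1c(n(nc1C)-c1ccccc1)Sc1ccc(F)cc1)C)-c1ccc(cc1)Cl.C[NH:2]C>>c1(n(-c2ccccc2)nc(c1/C=N/OCc1c(nn([c:5]1[NH+:2](C)C)-c1ccc(cc1)Cl)C)C)Sc1ccc(cc1)F.[Cl-:6]`.

Between the two sides, the C5-N2 bond forms and the C5-Cl6 bond breaks. In the product N2 keeps its hydrogen and carries a positive formal charge, and Cl6 stands alone as chloride. What happens here is an attack of a neutral amine on a heteroaryl carbon that bears chlorine.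

How high is the barrier of this step, and is it one number or several? Throughout, numbers mean gas-phase electronic energy, counted from the separated molecules, unless said otherwise. Both geometries and energies were obtained with OrbMol v2 (a neural network potential). The calculation gives the step a barrier of 16.9 kcal/mol in electronic energy above the separate molecules. The barrier rests on a single starting conformer.

What becomes of that number when the kind of energy changes? The next kind to take up is free energy, with its low modes treated after Grimme. That treatment places each vibration between a spring-like oscillator and a free rotor, and the softer the vibration, the closer to the rotor. For this saddle point the calculation gives a barrier of 31.8 kcal/mol in free energy (298 K and 1 atm, low modes treated after Grimme) above the separate molecules. The barrier measured from the separated molecules grows by 14.9 kcal/mol as free energy is used instead of electronic energy.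

From where is the barrier counted? Two partners allow two zeros, and only one has been used up to here. At the second zero, the step has a barrier of 29.8 kcal/mol in electronic energy above the complex of the two partners. From the partners' complex the electronic barrier is 12.9 kcal/mol higher than from the isolated molecules. In free energy the same zero yields a barrier of 30.8 kcal/mol in free energy above the two partners' complex.

Where does the step lead? The reaction has a reaction energy of 4.0 kcal/mol in electronic energy from one end of the path to the other, with the products still together as an ion pair (the zero here is the complex, not the separated molecules). The potential aims to copy ωB97M-V/def2-TZVPD. The energy of the saddle point was lowered by three tenths of a kcal/mol, to agree with DFT on related steps.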